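`COCCC[C:9](C)([CH3:1])[Se@:3](C)=[O:6]>>COCCC[C:9](C)=[CH2:1].C[Se:3][OH:6]`

`C[Se@@:3](=[O:6])[C:9](C)(CCc1ccco1)[CH3:1]>>C[Se:3][OH:6].C[C:9](CCc1ccco1)=[CH2:1]`

The pair shown is made of two reactions of a single class: each time, from left to right as drawn, a selenoxide syn elimination.

The single change between the two structures is the group at the end of the side chain: the methoxymethyl member carries a methoxymethyl group there, and the 2-furyl member carries a 2-furyl group, a five-membered ring with one oxygen, joined through the ring carbon next to that oxygen. On the left-hand side of each reaction stands one molecule, a selenoxide. Its selenium, Se3, bears a methyl group, the oxygen O6 and the carbon C9. C9 also carries the side chain and two methyl groups; one of these is C1, and one of the hydrogens on C1 is H1. On the right-hand side stand two separate molecules: an alkene, and a small selenium compound in which O6 carries the former H1. The right-hand side has the new bond H1-O6, C1-C9 rises to a double bond, and Se3-O6 drops to a single bond. H1-C1 breaks and C9-Se3 breaks. These bond changes are the same in both members. On the left-hand side, two methylene carbons stand between the changed group and C9, which puts it on no atom whose bonds change and next to none. On the right-hand side the same two methylene carbons link it to C9, now a carbon of the alkene.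

A difference of 1.0 kcal/mol or less is too close to call; above that, the lower reaction energy is the more negative or less positive one; for both members the reaction energy is taken between the separate, relaxed molecules of the two sides, right-hand side less left-hand side; the four reaction energies are electronic energies, computed for the gas phase; at neither level is a structure relaxed again: reactants and products stand as optimised at B3LYP-D3(BJ)/def2-SVP. The methoxymethyl member has a reaction energy of -6.7 kcal/mol at B3LYP/def2-SVP, the 2-furyl member one of -7.6 kcal/mol; with a difference of 0.9 kcal/mol no lower member is named. At B3LYP-D3(BJ)/def2-SVP, 5.8 kcal/mol is computed as the reaction energy of the methoxymethyl member, 4.3 kcal/mol as that of the 2-furyl member: a difference of 1.5 kcal/mol, and the 2-furyl member lies lower. Subtracting the methoxymethyl member's reaction energy from the 2-furyl member's gives the energy of a formal exchange: the 2-furyl member's reaction forwards, the methoxymethyl member's backwards. From B3LYP/def2-SVP to B3LYP-D3(BJ)/def2-SVP, +12.5 kcal/mol is the shift of the methoxymethyl member's reaction energy and +11.9 kcal/mol that of the 2-furyl member's; with its sign, the difference is -0.9 kcal/mol before and -1.5 kcal/mol after the change, 0.6 kcal/mol apart. For this class the count runs over 76 pairs, which draw on 80 reactions: a reaction energy shifts by 8.4 kcal/mol in the median, a difference by 0.7 kcal/mol (sizes only); eight in ten differences change by 1.4 kcal/mol at most; for the 55 pairs that can be ranked at B3LYP/def2-SVP, the ranking at B3LYP-D3(BJ)/def2-SVP is the same in 43, reversed in 2 and too close to call in 10; this pair was itself counted for the class. If a further pair from the class is to be judged, carry the difference at B3LYP/def2-SVP over unchanged; eight times out of ten the difference at B3LYP-D3(BJ)/def2-SVP lies within 1.4 kcal/mol of that; the lower member stays the lower in 43 of 55 pairs that can be ranked; one reaction energy alone shifts by 8.4 kcal/mol in the median, at least double the 0.7 kcal/mol of a difference; whether either level is right in itself, these counts do not say. The rule, applied to this pair, misses by 0.6 kcal/mol, within the 1.4 kcal/mol allowed; at B3LYP/def2-SVP no lower member can be named, while at B3LYP-D3(BJ)/def2-SVP the 2-furyl member lies lower.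

How often such an estimate holds was counted on some computed cases of the class; for further cases it may hold less often.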